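I start with what is drawn. The diene `C/[CH:4]=[CH:5]/[CH:2]=[CH:9]/Cl` carries a methyl group on C4 and a chlorine on C9. The partner `[CH2:7]=[CH:6]C(=O)NC` has an N-methylamide group on C6, and C7 is a bare methylene end. C4-C7 forms and C9-C6 forms, so a six-membered ring closes. C5-C2 rises to a double bond. C4-C5, C2-C9 and C7-C6 each drop to a single bond. The approach is endo, and the six reacting atoms make the ring at the saddle point.

Now I estimate with no numbers at hand. The forecaster reasoned that the methyl group should help the diene a little, and it thought the chlorine would pull both ways. The forecaster judged the amide to be a weaker helper than an ester or an aldehyde, so the barrier should sit somewhat above that of an acrylate. For the reaction energy it reasoned that trading three pi bonds for one pi bond and two sigma bonds should release a great deal of energy. It thought the neighbouring chlorine and amide in the product would take a little of that back.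

I need a convention for the energies: unless something else is named, an energy here is an electronic energy at ωB97M-V/def2-TZVP on geometries from B3LYP-D3(BJ)/def2-SVP in the gas phase, and a barrier is counted from the separated molecules. For the climb to the saddle point I find a barrier in electronic energy above the separated molecules at ωB97M-V/def2-TZVP//B3LYP-D3(BJ)/def2-SVP in the gas phase that comes to 16.4 kcal/mol. On that height, the blind forecast of 24.0 kcal/mol for the barrier in electronic energy above the separated molecules at ωB97M-V/def2-TZVP//B3LYP-D3(BJ)/def2-SVP in the gas phase lies 7.6 kcal/mol over the calculated value. The overall change is a reaction energy in electronic energy between the separate, relaxed molecules of the two sides at ωB97M-V/def2-TZVP//B3LYP-D3(BJ)/def2-SVP in the gas phase that comes to -46.4 kcal/mol. The blind forecast of -38.0 kcal/mol for the reaction energy in electronic energy between the separate, relaxed molecules of the two sides at ωB97M-V/def2-TZVP//B3LYP-D3(BJ)/def2-SVP in the gas phase lies 8.4 kcal/mol over the calculated value.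

Next question: from where do I count? With the other starting point there is a barrier in electronic energy above the complex of the two partners at ωB97M-V/def2-TZVP//B3LYP-D3(BJ)/def2-SVP in the gas phase that comes to 20.2 kcal/mol.

Then the level, same geometries throughout: with the saddle point and the minima on both sides kept as optimised at B3LYP-D3(BJ)/def2-SVP, the barrier in electronic energy above the separated molecules in the gas phase comes to 9.1 kcal/mol at B3LYP-D3(BJ)/def2-SVP, 10.1 kcal/mol at B3LYP-D3(BJ)/6-31G(d), 12.5 kcal/mol at M06-2X/6-31G(d), 11.6 kcal/mol at PBE0-D3(BJ)/def2-TZVP and 16.4 kcal/mol at ωB97M-V/def2-TZVP. I take the solvent models as my final check. For the polar medium, going from the gas phase to the SMD (solvation model based on density) continuum model of acetonitrile at B3LYP-D3(BJ)/def2-SVP, in electronic energy, raises the barrier, counted from the separated molecules, by 1.7 kcal/mol. For the other medium, going from the gas phase to the SMD (solvation model based on density) continuum model of toluene at B3LYP-D3(BJ)/def2-SVP, in electronic energy, raises the barrier, counted from the separated molecules, by 1.4 kcal/mol.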